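Which bonds change, and between which atoms, in the step `C=C/[CH:8]=[N+:5](/C)[O-:7].C1[CH:6]=[CH:3]1>>C=C[C@H:8]1[N:5](C)[O:7][C@H:3]2C[C@@H:6]12`?

The step drawn here, read from left to right, is a 1,3-dipolar cycloaddition of a nitrone to an alkene.

In the nitrone, C8 carries one hydrogen and a vinyl group and is double-bonded to N5; N5 carries a methyl group and O7, with a formal positive charge on N5 and a formal negative charge on O7. In the alkene, cyclopropene, C6 and C3 each carry one hydrogen and are joined by the double bond, and a methylene group bonded to both closes a three-membered ring. Two bonds form: C8-C6 and O7-C3. C8-N5 drops to a single bond, and C6-C3 drops to a single bond. The product carries no formal charges. Its five-membered ring runs through C8, N5, O7, C3 and C6 and shares C6-C3 with the three-membered ring.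

Each barrier stands above the separated molecules; every structure stays as optimised in the gas phase; a solvent model changes the energy alone; one level serves throughout, B3LYP-D3(BJ)/def2-SVP, and the energies are electronic. This step's barrier is 5.4 kcal/mol in the gas phase and 6.5 kcal/mol in a conductor-like polarizable continuum model of toluene: the change of medium shifts the barrier by +1.1 kcal/mol. Looking at all 489 counted steps of this class, the median shift of the barrier is +1.6 kcal/mol; eight of ten lie between +0.9 kcal/mol and +2.4 kcal/mol; this step belongs to those counted and lies within that span. Where a further step of this class comes in, add 1.6 kcal/mol to the value in the gas phase, and the result estimates that step's barrier in the conductor-like model of toluene, the margin being 0.8 kcal/mol, the span's greatest distance from the median; what the margin covers is the shift's spread among the counted steps, not a model's error. This step's barrier by the rule is 5.4 kcal/mol plus 1.6 kcal/mol, which is 7.0 kcal/mol; the calculation in the conductor-like model of toluene gives 6.5 kcal/mol; the gap, 0.5 kcal/mol, lies inside the margin; had nothing been added, 1.1 kcal/mol would lie between the two.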